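A: The forecaster's first thought on seeing `C[CH2:1][C@@:3](C)(N)[CH2:9][CH:6]=O` was that the four atoms C1, C3, C9 and C6 would close a ring at the saddle point. The forecaster pictured an ethyl group that would hand its methylene carbon from the amine-bearing carbon to the aldehyde carbon.

B: Let me read the drawing for myself. C3 carries a methyl group, the amino group, the ethyl group through C1 and the methylene C9. C9 is joined to the aldehyde carbon C6. What has to change?

A: C3-C1 breaks and C9-C6 breaks, while C1-C6 forms. What is left is `C=C(C)N` beside `CCC=O`. No hydrogen moves in the drawn reaction.

B: What did the forecaster make of the missing hydrogen shift?

A: The forecaster reasoned that an allowed pericyclic route would be unavailable without it. It reasoned that a thermal exchange of bonds over four centres should be orbitally unfavourable, so the climb was expected to be high.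

B: Did anything soften that in its view?

A: The forecaster thought the amino group could support positive character on C3 while the ethyl group departs. It thought the aldehyde carbon would be a willing receiver of the incoming carbon. Even so, the forecaster judged that the four-centre ring would keep the barrier high.

B: And the geometry?

A: The forecaster assumed that the forming and the breaking bonds would both be partly changed, to a like extent, at the saddle point. It reasoned that bond making should trail the cleavage pushed by the amino group, so the new bond was expected to be the longer of the two it guessed. The forecaster argued that the overall energy change would be neither strongly negative nor strongly positive, so the saddle point was expected to lie centrally.

B: Then take the geometry before the energy. Where does the new bond stand?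

A: The optimised saddle point has a C1-C6 distance of 2.05 Å at the transition state, on the way to a C1-C6 distance of 1.51 Å at the product end of the path. The blind forecast of 2.20 Å for C1-C6 at the transition state is 0.15 Å longer than the calculated value and counts as a hit.

B: Now the bond next to the aldehyde carbon.

A: It begins with a C9-C6 distance of 1.51 Å at the reactant end of the path, and the saddle point shows a C9-C6 distance of 1.56 Å at the transition state. On this length, the forecast of 2.05 Å for C9-C6 is 0.49 Å longer than the calculated value.

B: The third bond had no guess attached, but I want it for completeness.

A: For the bond to the ethyl group the structures show a C3-C1 distance of 1.55 Å at the reactant end of the path and then a C3-C1 distance of 2.47 Å at the transition state.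

B: Lengths are one measure. How far have the bonds come electronically?

A: A word on the measure: the bond orders are of Wiberg's kind, in the IAO basis and the charges are IAO charges. By that count, C3-C1 stands at 77% of its change in bond order at the transition state, and C1-C6 stands at 49% of its change in bond order.

B: And C9-C6?

A: C9-C6 stands at 13% of its change in bond order. The forming and breaking bonds have thus changed less evenly than the forecaster assumed. As for the sequence, along the path C3-C1 changes before C9-C6, and along the path C9-C6 lags behind C1-C6.

B: Does that split the path into parts?

A: The path has a single stage.

B: Do the charges on the migrating carbon and on the carbon it leaves move?

A: The migrating carbon carries -0.25 e on C1 at the reactant end of the path and -0.38 e on C1 at the transition state. Its old partner carries 0.16 e on C3 at the reactant end of the path and 0.26 e on C3 at the transition state.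

B: What about the average over the three bonds?

A: The three forming and breaking bonds have made 46% of their change in bond order on average. Regarding the place of the saddle point, the blind forecast that the transition state would be central holds: the saddle point is central.

B: That leaves the energies. From where are they counted?

A: The convention is this: barriers are counted from the minimum at the reactant end of the path; unless something else is named they are given in electronic energy, in the gas phase, at B3LYP-D3(BJ)/def2-SVP. The two ends of the path are linked by a reaction energy in electronic energy between the minima at the two ends of the path at B3LYP-D3(BJ)/def2-SVP in the gas phase that comes to 13.3 kcal/mol.

B: And the height of the climb?

A: The calculation finds a 63.3 kcal/mol barrier in electronic energy above the minimum at the reactant end of the path at B3LYP-D3(BJ)/def2-SVP in the gas phase. The blind forecast of 62.0 kcal/mol for the barrier in electronic energy above the minimum at the reactant end of the path at B3LYP-D3(BJ)/def2-SVP in the gas phase lies 1.3 kcal/mol under the calculated value and counts as a hit.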